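In `O=[N+]([O-])c1ccc([C:2]#[N+:1][O-:4])cc1.CC(=O)[C:9]#[CH:5]>>CC(=O)[c:9]1[o:4][n:1][c:2](-c2ccc([N+](=O)[O-])cc2)[cH:5]1`, the groups on and next to the reacting atoms can be read off directly. The nitrophenyl ring sits on C2, which is bonded to N1, and N1 carries O4. On the alkyne, C9 bears the acetyl group and C5 bears a hydrogen.

As drawn, from left to right, this step is a 1,3-dipolar cycloaddition of a nitrile oxide to an alkyne. Two bonds form, C2-C5 and O4-C9, and a ring of five atoms closes.

The forecaster reasoned that the acetyl group would make the alkyne an activated partner. That activation should ease the barrier. The forecaster thought that conjugation with the nitrophenyl ring would cost a little as the dipole bent. For the reaction energy, the forecaster reasoned that two pi bonds would be traded for two sigma bonds. The new ring should also gain stabilization and keep conjugation to both the aryl ring and the acetyl group. The reaction energy should therefore be strongly negative.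

For the energies that follow, unless something else is named, barriers are counted from the separated molecules and given in electronic energy, in the gas phase, at ωB97M-V/def2-TZVP//B3LYP-D3(BJ)/def2-SVP. The calculation arrives at a barrier of 12.3 kcal/mol at ωB97M-V/def2-TZVP//B3LYP-D3(BJ)/def2-SVP in the gas phase, in electronic energy, above the separated molecules. On the height of this climb: the blind forecast of 12.5 kcal/mol for the barrier in electronic energy above the separated molecules at ωB97M-V/def2-TZVP//B3LYP-D3(BJ)/def2-SVP in the gas phase proved 0.2 kcal/mol too high, which counts as a hit.

The complex of the two partners offers another starting point, and the same saddle point then carries a barrier of 15.8 kcal/mol at ωB97M-V/def2-TZVP//B3LYP-D3(BJ)/def2-SVP in the gas phase, in electronic energy, above the complex of the two partners. The distance between the two starting points can also be stated at the level of the geometries. Counted from the complex of the two partners the barrier in electronic energy at B3LYP-D3(BJ)/def2-SVP in the gas phase is 5.3 kcal/mol higher than counted from the separated molecules. Keep basis-set superposition in mind: with a double-zeta basis, partners that sit close use each other's basis functions, so the complex and the saddle point both come out a few kcal/mol too low relative to the separated molecules.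

The second variable is the method applied to geometries that stay unchanged. Across the methods, on the geometries optimised at B3LYP-D3(BJ)/def2-SVP, the saddle point's and those of the minima on both sides, the barrier in electronic energy above the separated molecules in the gas phase comes to 7.7 kcal/mol at B3LYP-D3(BJ)/def2-SVP, 10.1 kcal/mol at B3LYP-D3(BJ)/def2-TZVP, 7.9 kcal/mol at PBE0-D3(BJ)/def2-SVP and 12.3 kcal/mol at ωB97M-V/def2-TZVP. From B3LYP-D3(BJ)/def2-SVP to B3LYP-D3(BJ)/def2-TZVP//B3LYP-D3(BJ)/def2-SVP the barrier, counted from the separated molecules, rises by 2.4 kcal/mol; both barriers are in electronic energy in the gas phase. Beside that, from B3LYP-D3(BJ)/def2-SVP to PBE0-D3(BJ)/def2-SVP//B3LYP-D3(BJ)/def2-SVP the barrier, counted from the separated molecules, moves by 0.2 kcal/mol: the two values count as about the same; both barriers are in electronic energy in the gas phase.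

The step ends in `CC(=O)c1cc(-c2ccc([N+](=O)[O-])cc2)no1`. The path carries a -80.3 kcal/mol reaction energy at B3LYP-D3(BJ)/def2-SVP in the gas phase, in electronic energy, between the minima at the two ends of the path. Its two ends also show a -85.2 kcal/mol reaction energy at ωB97M-V/def2-TZVP//B3LYP-D3(BJ)/def2-SVP in the gas phase, in electronic energy, between the minima at the two ends of the path. The two sides have a -88.8 kcal/mol reaction energy at ωB97M-V/def2-TZVP//B3LYP-D3(BJ)/def2-SVP in the gas phase, in electronic energy, between the separate, relaxed molecules of the two sides. The blind forecast of -66.0 kcal/mol for the reaction energy in electronic energy between the separate, relaxed molecules of the two sides at ωB97M-V/def2-TZVP//B3LYP-D3(BJ)/def2-SVP in the gas phase proved 22.8 kcal/mol too high.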